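`N[C:1](=O)[CH:9](C(O)[C:4](O)=[O:8])[NH2:3]`

Look for the bonds that have to be made and broken between C1, C4, C9, N3, O8 and H3 in this reaction: `N[C:1](=O)[CH:9](C(O)[C:4](O)=[O:8])[NH2:3]>>[H]/[N:3]=[CH:9]/C(O)[C:4](O)([OH:8])[C:1](N)=O`. Sorted by what happens to the bonds, this step stands with steps that start from one molecule, from a public data set, recomputed at one level, in which likewise a carbon-carbon bond forms, a hydrogen-oxygen bond forms, a carbon-carbon bond breaks, a hydrogen-nitrogen bond breaks, a carbon-nitrogen single bond becomes a double bond and a carbon-oxygen double bond becomes a single bond. Of a structure only the changing bonds, and which of them have an atom in common, decide on membership; 10 non-hydrogen atoms is the largest member's size.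

What is the reactant? It is a chain of four carbons, with C1 at one end and C4 at the other. C1 is the carbon of a primary amide group, so it bears a carbonyl oxygen and an amino group. C9 stands next in the chain and bears one hydrogen and the amino nitrogen N3, whose two hydrogens include H3. The third carbon of the chain bears a hydroxyl group and links C9 to C4. C4 is the carbon of a carboxylic acid group, with a hydroxyl group and the carbonyl oxygen O8.

What has to happen at these atoms? Count as you go: two bonds form, two break, and two change their order. C9-C1 breaks and C4-C1 forms, so the amide group ends up on C4. N3-H3 breaks and O8-H3 forms, so H3 ends up on the oxygen. C9-N3 rises to a double bond, and C4-O8 drops to a single bond. Where do the reacting atoms stand at the saddle point? There C1, C4, O8, H3, N3 and C9 form a ring of six atoms.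

And what is new in the product? N3 now bears one hydrogen, C9 is now a chain end, and C4 bears two hydroxyl groups beside the amide carbon C1.

In this class one molecule passes through the saddle point; its barriers here are measured from the minimum at the reactant end of the path, at B3LYP-D3(BJ)/def2-SVP, on that level's own geometries and harmonic frequencies, the gas ideal at 1 atm, 298.15 K. The Gibbs free energy of activation is the electronic barrier plus the changes in zero-point energy and thermal enthalpy, plus the entropy term, which is minus the temperature times the change in entropy. This step's barrier goes from 68.3 kcal/mol in electronic energy to 65.7 kcal/mol in free energy: by -2.6 kcal/mol. Four in five of 53 counted steps of the class show a correction from -3.8 kcal/mol to -1.2 kcal/mol, median -2.5 kcal/mol; this step's correction lies inside that range. To estimate a further step of this class, take 2.5 kcal/mol off its electronic barrier and expect to be within 1.3 kcal/mol, as for at least four in five counted steps. Applied here the rule yields 65.8 kcal/mol, the calculation 65.7 kcal/mol; that leaves 0.1 kcal/mol, which is inside the margin.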